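Note to self: read the drawing before anything else. On the left, `C[C:8]#[N+:3][S-:4]` has a methyl group on C8, and N3 stands between C8 and S4, with the positive formal charge on N3 and the negative one on S4. Its partner `COC(=O)O[CH:5]=[C:9](C)C` has a double bond between C5 and C9: C5 bears one hydrogen and the oxygen of a methyl carbonate group, and C9 bears two methyl groups. On the right stands `COC(=O)O[C@@H:5]1[C:8](C)=[N:3][S:4][C:9]1(C)C`. The step drawn here, read from left to right, is a 1,3-dipolar cycloaddition of a nitrile sulfide to an alkene. Two bonds form: C8-C5 joins the methyl-bearing carbon of the nitrile sulfide to the carbon that carries the carbonate oxygen, and S4-C9 joins sulfur to the dimethyl carbon. C5-C9 drops to a single bond, and C8-N3, drawn triple on the left, is drawn double on the right. The product's ring has five members: C5, C8, N3, S4, C9. N3 and S4 carry no formal charge on the right. The four neighbours of C9 there are S4, C5 and its two methyl groups. C5 is drawn with a defined configuration, its neighbours being C8, C9, the carbonate oxygen and a hydrogen. The geometries come from B3LYP-D3(BJ)/def2-SVP and stay the same at both levels; electronic energies in the gas phase are used throughout; by reaction energy is meant the difference between the separate, relaxed molecules of the two sides. This step's reaction energy is -41.1 kcal/mol at B3LYP-D3(BJ)/def2-SVP and -48.3 kcal/mol at ωB97M-V/def2-TZVP, a shift of -7.2 kcal/mol. Among the 792 steps counted for this class, the median shift is -7.6 kcal/mol and eight of ten fall between -9.4 kcal/mol and -6.3 kcal/mol; this step is among those counted and lies inside that span. As to a further step of the class, the estimate of the reaction energy at ωB97M-V/def2-TZVP is the value at B3LYP-D3(BJ)/def2-SVP less 7.6 kcal/mol, allowing 1.8 kcal/mol (how far the span above reaches from its median); that margin is on the change of level alone. For this step the rule yields -41.1 kcal/mol less 7.6 kcal/mol, that is -48.7 kcal/mol; the value computed at ωB97M-V/def2-TZVP is -48.3 kcal/mol, a gap of 0.4 kcal/mol, inside the margin.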